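Throughout the step every bond stays in place, and the start and the end share a drawing. The molecules are `N[C@H]1CC[C@@H](C[NH:2][C:1](=O)[C@H:9]2[N:3]([C:8](=[O:5])[C@H:10]3COc4ccccc4O3)[CH2:6]C[CH2:7]2)CC1`, case A, and `N#Cc1c(NCc2cccc(F)c2)sc2c1C[CH2:11][N:16]([C:14](=[O:12])[c:13]1ccc(F)cc1)[CH2:15]2`, case B. In each the step is a turn around the carbon-nitrogen bond of a tertiary amide. At the moving part each structure has a carbonyl carbon, C8 or C14, bonded to an oxygen, O5 or O12, and to a ring nitrogen, N3 or N16, whose other neighbours are both ring carbons. Behind the structures and energies stands a neural network potential named OrbMol v2. In case A that ring is a pyrrolidine, C9 bears a further amide through C1, with H2 on N2, and the carbonyl carbon carries C10 of a benzodioxane ring system. In case B the nitrogen sits in a ring fused to a thiophene, C11 and C15 are both methylene carbons, and C13 belongs to a para-fluorophenyl group. The scale is gas-phase electronic energy, from the first minimum. The first profile opens with a climb of 18.4 kcal/mol to the saddle point for case A. One starting conformer of each molecule was followed. Counted from the start, the final form of case A is 7.9 kcal/mol higher, and the profile also holds a barrier of 10.5 kcal/mol for the way back of case A. At the start C9 of case A stands on the side of O5, and at the end C6 does. At the transition state C9 and C6 of case A straddle the carbonyl plane and lean toward O5. At the saddle point the dihedral angle O5-C8-N3-C6 of case A comes to 53°; it is about 180° at the start and about 0° at the end. The dihedral angle O5-C8-N3-C9 of case A moves from about 5° through -65° at the saddle point to about -165°. C8-N3 of case A is 1.35 Å at the start, 1.43 Å in the transition structure and 1.36 Å at the end. At the saddle point the total of the bond angles around N3 of case A comes to about 330°; it is 360° at the start and 359° at the end. C8-C10 of case A reads 1.52 Å at the saddle, against 1.53 Å at the start and 1.53 Å at the end. At the transition state C8-O5 of case A comes to 1.20 Å; it is 1.22 Å at the start and 1.22 Å at the end. At the start the distance H2···O5 of case A is 2.0 Å, at the transition state 3.7 Å, at the end 5.7 Å. The torsion N2-C1-C9-C7 of case A is about -165° at the start, -115° at the saddle and about -90° at the end, and the group joined through C1-C9 of case A turns as well. Each molecule has one located transition state here, and others may exist. The companion profile reaches a saddle point 13.3 kcal/mol above the start for case B. End minus start of case B is 0.5 kcal/mol, too little to call one the lower. C11 and C15 of case B trade places: C11 is on the side of O12 at the start, C15 at the end. At the saddle point C11 and C15 of case B straddle the carbonyl plane and lean toward O12. At the transition state the torsion O12-C14-N16-C11 of case B comes to 62°; it is about -5° at the start and about 150° at the end. The dihedral angle O12-C14-N16-C15 of case B goes from about -150° at the start to -66° at the transition state and to about 5° at the end. C14-N16 of case B reads 1.44 Å at the transition state, against 1.37 Å at the start and 1.38 Å at the end. The angle sum at N16 of case B is 352° at the start, about 335° at the saddle and 352° at the end. C14-C13 of case B goes from 1.50 Å at the start to 1.49 Å at the transition state and to 1.50 Å at the end. C14-O12 of case B reads 1.21 Å in the transition state, against 1.22 Å at the start and 1.22 Å at the end. A turn about C14-C13 of case B comes with the motion. The potential was trained to match ωB97M-V with def2-TZVPD. Set side by side, the climbs begin at the same kind of bond. Case A has the higher barrier, 5.1 kcal/mol above that of case B. Case A carries a benzodioxane, a cyclohexane ring with an amine, and a side-chain amide, while case B carries a nitrile, a secondary amine and a fluorobenzyl group. The molecules differ in more than the groups next to the axis.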